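`c1ccc(-c2ccc[c:1]([N:9]=[N+:7]=[N-:2])[n:6]2)cc1`

Let us take the bonds straight away: the one bond to be made here is N6-N2, and no bond has to be broken, as you can check on the reaction as drawn: `c1ccc(-c2ccc[c:1]([N:9]=[N+:7]=[N-:2])[n:6]2)cc1>>c1ccc(-c2ccc[c:1]3[n:9][n:7][n:2][n:6]23)cc1`. As drawn, from left to right, this step is an azide-tetrazole ring closure.

Read the left side with me. You see a six-membered ring with one nitrogen in it, and a phenyl group stands on that ring. Which atoms matter? C1 is a ring carbon right next to the ring nitrogen N6, and C1 carries a chain of three nitrogens: N9 is attached to C1, N7 stands in the middle with a formal plus charge, and N2 is the open end with a formal minus charge. The phenyl group stands on the other carbon next to N6. Now the right side. What is new there? The structure holds a second ring, five-membered, fused to the six-membered one. Walk round it and you meet C1, N9, N7, N2 and N6, and the formal charges of the chain are gone from the drawing. So the end of the chain, N2, is now joined to N6, and the ring is closed. Every other link of the chain is still there: N9 stays on C1, N7 stays on N9, N2 stays on N7.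

What can the drawings not tell you? They show two ends and nothing between them. So here are your questions. How high is the pass between the two ends? Is there one pass, or does the path stop at an intermediate on the way? Where along the path does the transition state lie? How long is N6-N2 at given points of the path, and what bond order does it have there? And how do the two ends compare in energy?

Two conventions before we walk the path. Barriers are counted from the minimum at the reactant end of the path; unless something else is named they are given in electronic energy, in the gas phase, at B3LYP-D3(BJ)/def2-SVP. The bond orders are of Wiberg's kind, in the IAO basis.

Take the question of the passes. The path has a single stage.

Now go to a point on the climb, and keep your eye on the gap between N2 and N6 and on the energy. 25% into the stretch of the path in which the bonds change, the electronic energy at B3LYP-D3(BJ)/def2-SVP in the gas phase stands at 18.5 kcal/mol above the minimum at the reactant end of the path; N6-N2 is 2.22 Å long (bond order 0.22).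

Go on to the top of the path. Where is the transition state? The transition state comes at 49% of the stretch of the path in which the bonds change. Judged by how far the bond changes have come, the transition state is early. How high is that pass? The climb comes out as a 20.6 kcal/mol barrier in electronic energy above the minimum at the reactant end of the path at B3LYP-D3(BJ)/def2-SVP in the gas phase. Beside that stands a 19.6 kcal/mol barrier in electronic energy above the minimum at the reactant end of the path at ωB97M-V/def2-TZVP//B3LYP-D3(BJ)/def2-SVP in the gas phase.

Next, take the new bond on its own. Where does N6-N2 reach the midpoint of its change? N6-N2 reaches half of its change at 60% of the stretch of the path in which the bonds change.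

Now look at N2 and N6 once again, on the other side of the transition state. 76% into the stretch of the path in which the bonds change, the electronic energy at B3LYP-D3(BJ)/def2-SVP in the gas phase stands at 16.1 kcal/mol above the minimum at the reactant end of the path; N6-N2 is 1.67 Å long (bond order 0.82). The point at 76% of that stretch is not the path's end: its energy stands 13.2 kcal/mol above the minimum at the product end of the path. The calculation gives a reaction energy of 2.9 kcal/mol in electronic energy between the minima at the two ends of the path at B3LYP-D3(BJ)/def2-SVP in the gas phase. B3LYP-D3(BJ)/def2-SVP puts this step's reaction energy too high: on the same geometries ωB97M-V/def2-TZVP gives -3.1 kcal/mol. In electronic energy the step is therefore downhill, not uphill.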